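The step as drawn has a methyl ester group on one reacting carbon and an oxygen-linked, sulfur-bearing group on the neighbouring carbon: `COC(=O)[CH2:5][C:1]1([O:7][C:8](SC)=[S:6])CCC1>>COC(=O)[CH:5]=[C:1]1CCC1.CS[C:8](=[O:7])[SH:6]`. As drawn, from left to right, this step is a Chugaev elimination.

The left side is one molecule, `COC(=O)[CH2:5][C:1]1([O:7][C:8](=[S:6])SC)CCC1`, built on a ring of four carbons. C1 belongs to that ring and carries O7, which links it to C8. C8 is a thiocarbonyl carbon: S6 is doubly bonded to it, and a methylthio group stands beside S6. C5 is the methylene carbon joined to C1, and it carries the methyl ester group and H5. H5, C5, C1, O7, C8 and S6 lie along one unbroken chain, and S6 and H5 are its two ends.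

The right side is two molecules. The first, `COC(=O)[CH:5]=[C:1]1CCC1`, is an unsaturated ester, with C1 and C5 as its two alkene carbons. The second, `CS[C:8](=[O:7])[SH:6]`, is the small sulfur compound that carries away O7, C8, S6 and H5. Two bonds break, H5-C5 and C1-O7, and one forms, H5-S6. C5-C1 rises to a double bond. O7-C8 rises to a double bond, and C8-S6 drops to a single bond. The former thiocarbonyl sulfur S6 ends up bearing the hydrogen, and O7 ends up as a carbonyl oxygen.

Throughout this class one molecule becomes two; the level is B3LYP-D3(BJ)/def2-SVP in the gas phase, for geometries and harmonic frequencies too; both reaction energies are taken between the separate, relaxed molecules of the two sides, the reactant side's energy being taken off the product side's. For this step the calculation gives a reaction energy of 15.3 kcal/mol in electronic energy and of 10.2 kcal/mol with zero-point energy: its correction is -5.1 kcal/mol. Zero-point energy is what vibrations hold even at absolute zero; two molecules made from one have fewer vibrations together than the one had. Leaving the class aside and counting all 8,144 computed steps in which one molecule becomes two, none larger than 24 non-hydrogen atoms, the median of the corrections is -3.8 kcal/mol and four in five fall between -5.0 kcal/mol and -2.4 kcal/mol; a step of an unknown class can go by this: take 3.8 kcal/mol off its electronic reaction energy, give or take 1.4 kcal/mol. In this one class 152 steps are counted: median correction -5.0 kcal/mol, four fifths of them between -5.5 kcal/mol and -4.5 kcal/mol; the step told here stands inside that range. The finer rule puts the reaction energy with zero-point energy of a further step of the class at its electronic reaction energy less 5.0 kcal/mol, margin 0.5 kcal/mol, that range's farthest reach from its median; such a margin covers the correction alone and says nothing of how accurate either reaction energy is. On this step, by the count of molecules alone, 15.3 kcal/mol less 3.8 kcal/mol gives 11.5 kcal/mol, 1.3 kcal/mol from the computed 10.2 kcal/mol: inside the count's margin of 1.4 kcal/mol. With the class's median instead, 15.3 kcal/mol less 5.0 kcal/mol makes 10.3 kcal/mol, 0.1 kcal/mol away from the computed 10.2 kcal/mol, inside the class's margin of 0.5 kcal/mol; the nearer estimate is the class's.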